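What did the forecaster have in front of it? The structures, the bonds that change, the method and the medium. No energy, no length, no bond order. I start from the same place.

The reactant is `O=CC(O)C=O`. With labels it reads `O[CH:2]([CH:4]=[O:3])[CH:8]=[O:1]`. C2 sits in the middle and carries a hydroxyl group. On one side hangs the formyl group of C4, O3 and H4. On the other side hangs the aldehyde of C8 and O1. The products are `[C-]#[O+]` and `O/C=C\O`.

I go through the bonds. O1-H4 forms. C4-H4 breaks. C2-C4 breaks. That frees C4 and O3 as a molecule of their own. In the drawing C8-O1 drops to a single bond, C2-C8 rises to a double bond, and C4-O3 rises to a triple bond. The hydrogen leaves one carbon and ends up on an oxygen.

Now the ring. I walk from H4 to C4, to C2, to C8, to O1 and back to H4. Five atoms. O3 stays outside that ring.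

Here the forecaster's reasoning begins. The forecaster pictured a compressed five-membered hydrogen shift. It reasoned that the hydrogen would sit off the ideal line of both partial bonds. The forecaster thought the hydroxyl on C2 and the stable departing fragment would help somewhat. The forecaster judged that cutting a carbon-carbon bond and a carbon-hydrogen bond in one step through such a ring should cost a great deal. It therefore expected a high barrier.

On the geometry, the forecaster reasoned that the carbon-carbon bond would have to stretch substantially before the hydrogen could reach the oxygen. It expected the saddle point to look like the products. The old bond to hydrogen should then be considerably elongated, and the new one should already be short. The forecaster concluded that the transition state would be late.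

That is the forecast. I move on to the calculation, one item at a time.

I take the new bond to hydrogen as my starting item. The optimised saddle point has O1-H4 measuring 1.42 Å at the transition state. For this distance, the forecast of 1.28 Å for O1-H4 is 0.14 Å shorter than the calculated value and counts as a hit.

Next, the bond that lets the hydrogen go. At the start the calculation has C4-H4 measuring 1.12 Å at the reactant end of the path. At the top of the path I find C4-H4 measuring 1.27 Å at the transition state. The forecast of 1.38 Å for C4-H4 is 0.11 Å longer than the calculated value and counts as a hit.

Then the carbon-carbon bond. It begins with C2-C4 measuring 1.53 Å at the reactant end of the path. The saddle point shows C2-C4 measuring 2.25 Å at the transition state.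

Lengths are one measure. I want bond orders too, and I need a convention for them: by bond order is meant the Wiberg bond order in the IAO basis, by charge the IAO charge, at B3LYP-D3(BJ)/def2-SVP. On that scale, O1-H4 stands at 32% of its change in bond order at the transition state, and C4-H4 stands at 32% of its change in bond order. For the third bond, C2-C4 stands at 69% of its change in bond order. One line for all three: on average the three forming and breaking bonds stand at 44% of their change in bond order. As to where the saddle point lies on the path, the blind forecast that the transition state would be late does not hold: this is a central transition state.

Only the height is left. A word on how energies are counted: barriers are counted from the minimum at the reactant end of the path; unless something else is named they are given in electronic energy, in the gas phase, at ωB97M-V/def2-TZVP//B3LYP-D3(BJ)/def2-SVP. The climb comes out as a barrier of 44.2 kcal/mol in electronic energy above the minimum at the reactant end of the path at ωB97M-V/def2-TZVP//B3LYP-D3(BJ)/def2-SVP in the gas phase. Against that number, the blind forecast of 63.0 kcal/mol for the barrier in electronic energy above the minimum at the reactant end of the path at ωB97M-V/def2-TZVP//B3LYP-D3(BJ)/def2-SVP in the gas phase lies 18.8 kcal/mol over the calculated value.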